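`N#Cc1ccc([C@H:7]([CH3:3])[O:2][CH:8]=[O:4])cc1`

Notes to self: read the drawing before anything else. The benzylic carbon C7 carries one hydrogen, the methyl carbon C3, the ester oxygen O2 and a benzene ring, and that ring has a cyano group para to C7. C7 is a stereocentre as drawn. O2 links C7 to the formyl carbon C8, and C8 carries its own hydrogen and the carbonyl oxygen O4. C3 has three hydrogens, and one of them is named H3. The whole step as drawn: `N#Cc1ccc([C@H:7]([CH3:3])[O:2][CH:8]=[O:4])cc1>>N#Cc1ccc([CH:7]=[CH2:3])cc1.[O:2]=[CH:8][OH:4]`. As drawn, from left to right, this step is an ester pyrolysis (syn elimination of an acid from a carboxylic or carbonic ester).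

So one molecule goes in, the formate ester `[CH3:3][C@H:7]([O:2][CH:8]=[O:4])c1ccc(C#N)cc1`, and two come out, `[CH2:3]=[CH:7]c1ccc(C#N)cc1` and `[O:2]=[CH:8][OH:4]`. Now the bonds, one at a time. On the hydrogen's side, H3-C3 breaks and H3-O4 forms: H3 passes from the methyl carbon to the carbonyl oxygen. On the other side of the ester oxygen, C7-O2 breaks, and that is the bond holding the formate group on the benzylic carbon. C3-C7 rises to a double bond. Inside the formate group, O2-C8 rises to a double bond and C8-O4 drops to a single bond. The cyano group and the benzene ring stand the same on both sides of the arrow. At the saddle point the reacting atoms C3, H3, O4, C8, O2 and C7 form a ring of six atoms. What is new on the product side: a vinyl group on the benzene ring, with C3 now a methylene end, and formic acid, where O4 bears the former H3 and O2 is the carbonyl oxygen.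

Counted from the reactant at its lowest located minimum: electronic energies, gas phase, geometries from B3LYP-D3(BJ)/def2-SVP throughout. 53.4 kcal/mol at M06-2X/def2-TZVP, 50.7 kcal/mol at ωB97M-V/def2-TZVP: this step's barrier moves by -2.7 kcal/mol between the two. The class's own record, 95 steps computed alike: a median move of -2.4 kcal/mol, eight of ten from -2.8 kcal/mol to -1.7 kcal/mol: this step lies inside that span. For a next step of this class computed alike: add the class's median to the barrier at M06-2X/def2-TZVP and allow for 0.7 kcal/mol: in eight of ten or more of these steps the sum lay that near the barrier at ωB97M-V/def2-TZVP. For this step too the sum came within the allowance: 51.0 kcal/mol, 0.3 kcal/mol from its barrier at ωB97M-V/def2-TZVP; without the median added the miss is 2.7 kcal/mol; this step is one of the 95 steps counted.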